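`COC(=O)C[C:4]#[N+:2][S-:3].c1cc([CH:1]=[CH2:6])cs1>>COC(=O)C[C:4]1=[N:2][S:3][C@@H:1](c2ccsc2)[CH2:6]1`

`COC(=O)C[C:4]#[N+:2][S-:3].C[CH:1]=[CH2:6]>>COC(=O)C[C:4]1=[N:2][S:3][C@H:1](C)[CH2:6]1`

The pair shown is made of two reactions of a single class: from left to right as drawn, a 1,3-dipolar cycloaddition of a nitrile sulfide to an alkene each time.

A single group separates the two reactions: C1 of the alkene carries a 3-thienyl group in the 3-thienyl member and a methyl group in the methyl member. On the left-hand side of each reaction stand two separate molecules. One of them, in both members, is a nitrile sulfide, with C4 triply bonded to N2, N2 bonded to S3, a formal positive charge on N2 and a formal negative charge on S3. C4 also carries a methylene group that leads on to a methyl ester. The other molecule is the alkene, with C1 double-bonded to its methylene end, C6.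

On the right-hand side of each reaction stands one molecule, and it has a five-membered ring. The ring runs from C4 through N2, S3, C1 and C6 and back to C4. C4-C6 forms and S3-C1 forms, two new bonds. C6-C1 drops to a single bond. C4-N2, triple on the left-hand side, is a double bond on the right-hand side. The formal charges on N2 and S3 are gone.

The changed group sits directly on C1 on both sides, on an atom whose bonds change. On the left-hand side C1 is an alkene carbon bearing the group. On the right-hand side C1 is a ring carbon bonded to S3, C6, the group and one hydrogen, with C4 and N2 further off.

One definition serves both members: right-hand side less left-hand side, taken between the separate, relaxed molecules of the two sides; what is compared throughout is the reaction energy at B3LYP-D3(BJ)/def2-SVP in the gas phase; the same structures, optimised at B3LYP-D3(BJ)/def2-SVP, are used for both kinds of energy, and the harmonic frequencies come from that level; lower means more negative or less positive, and a lower member is named only where the two differ by more than 1.0 kcal/mol; the zero-point-corrected energy of a molecule is its electronic energy together with what its harmonic vibrations hold at absolute zero.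

In electronic energy the 3-thienyl member shows a reaction energy of -47.4 kcal/mol, the methyl member one of -49.0 kcal/mol, so that the methyl member lies 1.6 kcal/mol lower.

The 3-thienyl member has a reaction energy of -43.7 kcal/mol in the zero-point-corrected energy, the methyl member one of -44.8 kcal/mol; the two differ by 1.1 kcal/mol, with the methyl member the lower.

The difference, the methyl member's reaction energy less the 3-thienyl member's, is what a formal exchange would cost or give: the methyl member's reaction forwards together with the 3-thienyl member's backwards.

On going from electronic energy to the zero-point-corrected energy the reaction energy of the 3-thienyl member shifts by +3.7 kcal/mol, the one of the methyl member by +4.2 kcal/mol: the difference goes from -1.6 kcal/mol to -1.1 kcal/mol, a change of 0.5 kcal/mol.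

For 1,131 pairs from 621 reactions of the class, 0.3 kcal/mol is the median size of a difference's change, 3.9 kcal/mol that of a reaction energy's shift; in eight pairs out of ten the change is 0.7 kcal/mol or less; 879 pairs can be ranked in electronic energy, and in the zero-point-corrected energy the ranking is unchanged in 833, reversed in none and lost, as too close, in 46; that count includes this pair.

If a further pair from the class is to be judged, the difference in electronic energy is kept as the estimate in the zero-point-corrected energy, with 0.7 kcal/mol either way covering eight cases out of ten; in 833 of the 879 ranked pairs the lower member stays the same; for a single reaction energy the median shift is 3.9 kcal/mol, two times the difference's 0.3 kcal/mol or more; the accuracy of the harmonic treatment is not what these counts test.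

In this pair the difference changes by 0.5 kcal/mol, within the rule's 0.7 kcal/mol; in electronic energy as in the zero-point-corrected energy, the lower reaction energy belongs to the methyl member.

How often such an estimate holds was counted on some computed cases of the class; for further cases it may hold less often.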